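I start from what is drawn. The reactant is `C1=CC[C@H](c2ccco2)C=C1`, with labels `c1coc([C@H:3]2C[CH:8]=[CH:9][CH:6]=[CH:1]2)c1`. It has a six-membered carbon ring. C3 is a saturated ring carbon. It bears a furyl group and the hydrogen H3. On one side C3 is joined to C1. On the other side it is joined to an unlabelled methylene carbon. That methylene carbon is joined to C8. The diene runs through C1, C6, C9 and C8. The product is `C1=CCCC(c2ccco2)=C1`.

Now the bonds. H3-C3 breaks. H3-C8 forms. C3-C1 rises to a double bond. C6-C9 rises to a double bond. C1-C6 drops to a single bond. C9-C8 drops to a single bond. In the product C3 is a doubly bonded carbon that still bears the furyl group, and C8 is a saturated carbon.

Next I note what a forecaster said who saw only the structures. The forecaster reasoned that the hydrogen would be shared over a delocalized array that includes C3. It reasoned that the furyl group could spread the developing electron density there, so the barrier should be lowered by it. The forecaster judged that bond breaking and bond making would be tightly coupled, so the hydrogen was expected to stand roughly midway between C3 and C8 at the saddle point. The forecaster thought that the bond to C3 should stretch first, since it would have to lengthen before overlap with C8 could count. The forecaster pictured one saddle point, and it expected no intermediate and no shoulder.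

I commit to walking the path. Two conventions are needed. For the energies, energies are given in electronic energy at B3LYP-D3(BJ)/def2-SVP in the gas phase, unless something else is named, and a barrier is counted from the minimum at the reactant end of the path. For the bonds, by bond order is meant the Wiberg bond order in the IAO basis.

Where does H3 stand at the top? I look at its two carbon partners: at 50% of the stretch of the path in which the bonds change the electronic energy at B3LYP-D3(BJ)/def2-SVP in the gas phase is 37.8 kcal/mol above the minimum at the reactant end of the path, with H3-C8 at 1.56 Å (bond order 0.40), H3-C3 at 1.51 Å (0.43). As for the saddle point itself, the transition state lies at 50% of the stretch of the path in which the bonds change. On its position, the blind forecast that the transition state would be central holds: judged by how far the bond changes have come, the transition state is central.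

How high is the top? The path has a barrier in electronic energy above the minimum at the reactant end of the path at B3LYP-D3(BJ)/def2-SVP in the gas phase that comes to 37.8 kcal/mol. A second level on the same geometry yields a barrier in electronic energy above the minimum at the reactant end of the path at ωB97M-V/def2-TZVP//B3LYP-D3(BJ)/def2-SVP in the gas phase that comes to 41.4 kcal/mol. For the height, the blind forecast of 32.0 kcal/mol for the barrier in electronic energy above the minimum at the reactant end of the path at B3LYP-D3(BJ)/def2-SVP in the gas phase was 5.8 kcal/mol too low.

Which of the two bonds to H3 moves when? In the calculation H3-C3 is half changed at 49% of the stretch of the path in which the bonds change, and H3-C8 is half changed at 54% of that stretch. The blind forecast that H3-C3 would change before H3-C8 along the path stays open: the calculation does not settle it.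

How many stages are there? The forecast that the path would run in one stage holds: the path has a single stage.

I go on toward the product end. There I look again at H3 and its two carbons: at 94% of the stretch of the path in which the bonds change the electronic energy at B3LYP-D3(BJ)/def2-SVP in the gas phase is 13.0 kcal/mol above the minimum at the reactant end of the path, with H3-C8 at 1.14 Å (bond order 0.86), H3-C3 at 2.00 Å (0.05).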